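What could the forecaster see, and what was hidden? You can put yourself in the same seat. It had the drawn structures, the list of bonds that change, the method and the medium. It had no energy, no length and no bond order from any calculation.

Look at the reaction with me: `C[C:5](=O)[CH2:4][CH:2](ON)[NH2:1]>>C[C:5](=O)[NH2:1].NO[CH:2]=[CH2:4]`. In the reactant `C[C:5](=O)[CH2:4][CH:2](ON)[NH2:1]`, the amino nitrogen N1 is bonded to C2, C2 is bonded to the methylene carbon C4, and C4 is bonded to the carbonyl carbon C5. In the products N1 is bonded to C5, which gives `C[C:5]([NH2:1])=O`, and C2 and C4 belong to `[CH2:4]=[CH:2]ON`. Which bonds change? C5-N1 forms, C5-C4 breaks, N1-C2 breaks, and C2-C4 rises to a double bond. The four reacting atoms close a ring of four at the saddle point.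

How did the forecaster reason from that? The forecaster argued that a four-membered cyclic arrangement should be costly, and that the barrier would therefore be high. It reasoned that the carbonyl carbon would be electrophilic, so that the nitrogen lone pair could begin to add while the carbon-carbon bond was not much stretched. The forecaster thought that the oxygen on C2 would support the positive charge left there, which it expected to ease the loss of the nitrogen. The forecaster judged that these aids would take something off the barrier, but that the absence of a hydrogen transfer or a six-centre arrangement should keep it high. For the geometry it expected both bonds to nitrogen to be partial to like degrees. Because making and breaking were thought to be balanced, the forecaster concluded that the transition state would be central.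

Now the calculation, geometry before energy. The saddle point shows 1.59 Å for C5-N1 and 1.80 Å for C5-C4 and 2.05 Å for N1-C2 at the transition state. How far has each bond changed there? A word on definitions: bond orders are Wiberg bond orders in the IAO basis and charges are IAO charges, at B3LYP-D3(BJ)/def2-SVP on the data set's geometries. On the forming bond and the carbon-carbon bond: C5-N1 has made 65% of its change in bond order at the transition state, and C5-C4 has made 38% of its change in bond order. On the bond from nitrogen to C2: N1-C2 has made 63% of its change in bond order. On the average: the three forming and breaking bonds have made 55% of their change in bond order on average. The fourth ring bond appears as C2-C4 with a bond order of 1.20.

How high is the saddle point? A convention is needed here: what follows is electronic energy at B3LYP-D3/TZVP in the gas phase wherever nothing else is named, with each barrier counted from the reactant as the data set optimised it on its own. The energies are the RGD1 data set's own, at B3LYP-D3/TZVP; the set assigned the saddle point to this reaction with a trained classifier and reports no path followed from it at a DFT level; bond orders and charges are ours, at B3LYP-D3(BJ)/def2-SVP on the data set's geometries. The calculation gives a barrier of 60.4 kcal/mol in electronic energy at B3LYP-D3/TZVP in the gas phase (above the reactant as the data set optimised it on its own). For the two sides it gives a reaction energy of 7.4 kcal/mol in electronic energy at B3LYP-D3/TZVP in the gas phase (between the molecules of the two sides, each as the data set optimised it on its own). For the way back it gives a 53.0 kcal/mol reverse barrier in electronic energy at B3LYP-D3/TZVP in the gas phase (above the separate products, each as the data set optimised it on its own).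

Now go through the items one by one. On the position of the saddle point: the blind forecast that the transition state would be central holds: the transition state is central. On the bond from nitrogen to C2: the blind forecast of 2.00 Å for N1-C2 at the transition state came out 0.05 Å too short, which counts as a hit. On the new bond to the carbonyl carbon: the forecast of 1.90 Å for C5-N1 came out 0.31 Å too long. On the barrier: the blind forecast of 45.0 kcal/mol for the barrier in electronic energy at B3LYP-D3/TZVP in the gas phase (above the reactant as the data set optimised it on its own) came out 15.4 kcal/mol too low.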